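`CC(C)C[S@H+:8][SiH2-:9]`

An isobutyl group, the hydrogen H8 and the silicon Si9 sit on the sulfur S8 in the reaction `CC(C)C[S@H+:8][SiH2-:9]>>CC(C)C[S:8][SiH3:9]`, and two further hydrogens sit on Si9. The step drawn here, read from left to right, is a shift of a hydrogen from sulfur to silicon in the Lewis adduct of a silylene with a single thiol molecule, the second half of the insertion into the S-H bond, computed in the gas phase. The methylene carbon of the isobutyl group is the atom bonded to S8, and the carbon with its two methyl groups stands next along the chain. As drawn, S8 bears a formal positive charge and Si9 a formal negative charge, on neighbouring atoms of a molecule that is neutral overall. At H8, the S8-H8 bond breaks and the Si9-H8 bond forms. What is new in the product is the Si9-H8 bond: Si9 now bears three hydrogens, S8 bears none, and neither atom carries a formal charge. Electronic energies in the gas phase, barriers from the reactant at its lowest located minimum; both levels on geometries from B3LYP-D3(BJ)/def2-SVP. From B3LYP-D3(BJ)/def2-SVP to ωB97M-V/def2-TZVP this step's barrier goes from 15.1 kcal/mol to 19.3 kcal/mol: by +4.2 kcal/mol. In its class 141 steps are computed alike, median move +3.7 kcal/mol; the middle eight tenths reach from +2.9 kcal/mol to +4.8 kcal/mol: this step lies inside that span. The class's median added to the barrier at B3LYP-D3(BJ)/def2-SVP estimates the barrier at ωB97M-V/def2-TZVP for a next step computed alike, 1.1 kcal/mol being the allowance: no fewer than eight of ten counted steps lay within the allowance. Before anything is added, this step's two barriers stand 4.2 kcal/mol apart; the class's median added gives a sum of 18.8 kcal/mol, 0.5 kcal/mol away: within the allowance. The 141 steps counted include this step.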